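Let us look at what is on the board: `COC/[CH:9]=[N+:3]1/CCC(=O)[N-:2]1.C[CH:6]=[O:1]>>COC[C@H:9]1[N:3]2CCC(=O)[N:2]2[O:1][C@H:6]1C`. On the left, C9 carries a methoxymethyl group and one hydrogen, and it is double-bonded to N3, which bears the formal positive charge. N3 and N2 are bonded to each other in a ring, and N2, with the formal negative charge, sits next to the ring's carbonyl group. In the second molecule, C6 carries a methyl group and one hydrogen, and O1 is its carbonyl oxygen. Two bonds form, C9-C6 and N2-O1. C9-N3 drops to a single bond, and C6-O1 drops to a single bond.

As drawn, from left to right, this step is a 1,3-dipolar cycloaddition of an azomethine imine to a carbonyl group. This way round is one of two ways in which these two partners could add; calculation alone does not settle which way such partners take in an experiment.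

How high is the saddle point on this path? Which kind of energy do we mean when we say so, and from which starting point do we count?

We fix our convention now: unless something else is named, barriers are counted from the separated molecules and given in electronic energy, in the gas phase, at ωB97M-V/def2-TZVP//B3LYP-D3(BJ)/def2-SVP. For this saddle point the calculation gives a 24.7 kcal/mol barrier at ωB97M-V/def2-TZVP//B3LYP-D3(BJ)/def2-SVP in the gas phase, in electronic energy, above the separated molecules.

Now we walk through the kinds of energy, one at a time. Zero-point energy is the energy of vibration that every molecule keeps even at absolute zero. With that term included, we arrive at a 27.7 kcal/mol barrier at ωB97M-V/def2-TZVP//B3LYP-D3(BJ)/def2-SVP in the gas phase, in electronic energy with zero-point energy, above the separated molecules. Enthalpy is the next kind, and here we have a 26.4 kcal/mol barrier at ωB97M-V/def2-TZVP//B3LYP-D3(BJ)/def2-SVP in the gas phase, in enthalpy, above the separated molecules. Free energy brings us to a 41.3 kcal/mol barrier at ωB97M-V/def2-TZVP//B3LYP-D3(BJ)/def2-SVP in the gas phase, in free energy (harmonic, 1 atm), above the separated molecules. Let us take the low modes after Grimme, which gives a 41.5 kcal/mol barrier at ωB97M-V/def2-TZVP//B3LYP-D3(BJ)/def2-SVP in the gas phase, in free energy (low modes after Grimme, 1 atm), above the separated molecules. What about the standard state? Changing it gives a 39.6 kcal/mol barrier at ωB97M-V/def2-TZVP//B3LYP-D3(BJ)/def2-SVP in the gas phase, in free energy (low modes after Grimme, 1 M), above the separated molecules, and the harmonic treatment stands at a 39.4 kcal/mol barrier at ωB97M-V/def2-TZVP//B3LYP-D3(BJ)/def2-SVP in the gas phase, in free energy (harmonic, 1 M), above the separated molecules.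

Where else can the count start? The two partners also form a complex, the minimum at the reactant end of the path. Measured from that complex, the saddle point lies at a 31.8 kcal/mol barrier at ωB97M-V/def2-TZVP//B3LYP-D3(BJ)/def2-SVP in the gas phase, in electronic energy, above the complex of the two partners. With the same zero, the computed free energy gives a 36.2 kcal/mol barrier at ωB97M-V/def2-TZVP//B3LYP-D3(BJ)/def2-SVP in the gas phase, in free energy (low modes after Grimme, 1 atm), above the complex of the two partners.

Where does the step lead? The path has a reaction energy of 19.1 kcal/mol at ωB97M-V/def2-TZVP//B3LYP-D3(BJ)/def2-SVP in the gas phase, in electronic energy, between the minima at the two ends of the path. The step shows a reaction energy of 25.9 kcal/mol at B3LYP-D3(BJ)/def2-SVP in the gas phase, in electronic energy, between the minima at the two ends of the path.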